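I start with the drawing, `C[C:5](=[C:8](C)C)/[C:1](O)=[N:6]/N>>C[C:5]1=[C:1](O)[N:6](N)[C:8]1(C)C`. On the left, C8 carries two methyl groups, C5 carries one, and a double bond joins C5 to C8. C5 is also bonded to C1, which bears a hydroxyl group and a double bond to N6, and N6 bears an amino group. On the right, N6 is bonded to C8, and the atoms C1, C5, C8 and N6 make a four-membered ring. Reading across the arrow, C8-N6 forms, C5-C8 drops to a single bond, C1-C5 rises to a double bond and C1-N6 drops to a single bond, all in the same step. The hydroxyl group stays on C1, the amino group stays on N6, and the three methyl groups stay where they were.

The calculation located the saddle point and the minima on both sides at B3LYP-D3(BJ)/def2-SVP, and at the saddle point the reacting atoms form a ring of four atoms. Every other level named here is a single point on those same structures. Two questions stay open. How high is the barrier to this ring closure? And how much does that number change from one level to the next?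

Throughout, energies are given in electronic energy at B3LYP-D3(BJ)/def2-SVP in the gas phase, unless something else is named, and a barrier is counted from the minimum at the reactant end of the path. The ring closure comes with a barrier of 39.6 kcal/mol in electronic energy above the minimum at the reactant end of the path at B3LYP-D3(BJ)/def2-SVP in the gas phase. The same step carries a reaction energy of 21.5 kcal/mol in electronic energy between the minima at the two ends of the path at B3LYP-D3(BJ)/def2-SVP in the gas phase.

Now the single points, one at a time. In the first, the ring closure costs a barrier of 40.1 kcal/mol in electronic energy above the minimum at the reactant end of the path at B3LYP/def2-SVP//B3LYP-D3(BJ)/def2-SVP in the gas phase. The step as a whole has a reaction energy of 21.9 kcal/mol in electronic energy between the minima at the two ends of the path at B3LYP/def2-SVP//B3LYP-D3(BJ)/def2-SVP in the gas phase. In electronic energy in the gas phase, the change from B3LYP-D3(BJ)/def2-SVP to B3LYP/def2-SVP//B3LYP-D3(BJ)/def2-SVP moves the barrier, counted from the minimum at the reactant end of the path, by 0.5 kcal/mol, which counts as about the same.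

The second single point comes next. Closing the ring now takes a barrier of 43.8 kcal/mol in electronic energy above the minimum at the reactant end of the path at M06-2X/def2-TZVP//B3LYP-D3(BJ)/def2-SVP in the gas phase. From end to end the step shows a reaction energy of 20.8 kcal/mol in electronic energy between the minima at the two ends of the path at M06-2X/def2-TZVP//B3LYP-D3(BJ)/def2-SVP in the gas phase. In electronic energy in the gas phase, the change from B3LYP-D3(BJ)/def2-SVP to M06-2X/def2-TZVP//B3LYP-D3(BJ)/def2-SVP raises the barrier, counted from the minimum at the reactant end of the path, by 4.2 kcal/mol.

The third single point is the last one. The four-membered ring now forms over a barrier of 42.2 kcal/mol in electronic energy above the minimum at the reactant end of the path at ωB97M-V/def2-TZVP//B3LYP-D3(BJ)/def2-SVP in the gas phase. For the whole step there is a reaction energy of 19.4 kcal/mol in electronic energy between the minima at the two ends of the path at ωB97M-V/def2-TZVP//B3LYP-D3(BJ)/def2-SVP in the gas phase. In electronic energy in the gas phase, the change from B3LYP-D3(BJ)/def2-SVP to ωB97M-V/def2-TZVP//B3LYP-D3(BJ)/def2-SVP raises the barrier, counted from the minimum at the reactant end of the path, by 2.6 kcal/mol.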